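Which groups sit on the reacting atoms of `F[C:7]F.C[C:6](C)=[CH:8]C=O>>C[C:6]1(C)[C:7](F)(F)[C@H:8]1C=O`? C6 carries two methyl groups. C8 carries one hydrogen and an aldehyde group. C6 and C8 are joined by a double bond. C7 carries two fluorine atoms and has no other bond.

The step drawn here, read from left to right, is an addition of a singlet carbene to an alkene (cyclopropanation).

What stands on each side? On the left are two molecules: `F[C]F`, a single carbon with its two fluorine atoms, and `CC(C)=CC=O`, an aldehyde with a carbon-carbon double bond next to its carbonyl group. On the right is one molecule, `CC1(C)[C@H](C=O)C1(F)F`, a cyclopropane.

Which bonds change? C7-C6 and C7-C8 are the new bonds on the product side. No bond is drawn as gone, and C6-C8 drops to a single bond. The three atoms C6, C7 and C8 now form the ring.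

Which atom of the product has a drawn configuration? C8 has one, and it bears four different groups.

The two levels differ in how the energy is computed, not in the structures: the geometries are those of B3LYP-D3(BJ)/def2-SVP; electronic energies in the gas phase are used throughout; a reaction energy is the difference between the separate, relaxed molecules of the two sides.

For this step the calculation gives a reaction energy of -51.3 kcal/mol at B3LYP-D3(BJ)/def2-SVP and of -42.2 kcal/mol at B3LYP-D3(BJ)/def2-TZVP: a shift of +9.1 kcal/mol.

For this class (153 counted steps), shifts run from +8.7 kcal/mol to +10.1 kcal/mol in eight cases of ten, with a median of +9.4 kcal/mol; this step, one of those counted, lies inside that span.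

For a further step in this class, the estimate of the reaction energy at B3LYP-D3(BJ)/def2-TZVP is the value at B3LYP-D3(BJ)/def2-SVP plus 9.4 kcal/mol, with a margin of 0.7 kcal/mol, that span's farthest reach from its median; the margin tells how well the one level can stand in for the other in this class, not how accurate either is.

For this step the rule yields -51.3 kcal/mol plus 9.4 kcal/mol, that is -41.9 kcal/mol; at B3LYP-D3(BJ)/def2-TZVP the calculation gives -42.2 kcal/mol; the difference, 0.3 kcal/mol, is inside the margin; without the median shift the two values lie 9.1 kcal/mol apart.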